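`COC(=O)C[N-:6]/[N+:2](C)=[N:5]/C.Cl[C:4]#[CH:3]>>COC(=O)C[N:6]1[N:2](C)[N:5](C)[C:4](Cl)=[CH:3]1`

`C/[N:5]=[N+:2](\C)[N-:6]C(=O)C(F)(F)F.Cl[C:4]#[CH:3]>>C[N:5]1[N:2](C)[N:6](C(=O)C(F)(F)F)[CH:3]=[C:4]1Cl`

The two reactions shown share their class: either one, taken from left to right as drawn, is a 1,3-dipolar cycloaddition of an azimine to an alkyne.

Common to both members: the alkyne, with chlorine on C4 and hydrogen on C3, and the azimine chain of N5, N2 and N6, with one methyl group on N5 and another on N2. Left-hand side of each reaction: that alkyne plus the open-chain azimine, drawn with a double bond between N5 and N2, a formal positive charge on N2 and a formal negative charge on N6. Right-hand side of each: one molecule, a five-membered ring of N6, N2, N5, C4 and C3, with no formal charges. New on the right: N5-C4 and N6-C3, the two bonds that form. No bond is gone outright. N5-N2 drops to a single bond. C4-C3 is triple on the left and double on the right. The one change between members is the group on N6. The (methoxycarbonyl)methyl member has a methylene there, carrying the methyl ester. The trifluoroacetyl member has a carbonyl there, carrying a trifluoromethyl group. Either way, the group sits directly on N6, an atom whose bonds change: on the left at the negatively charged end of the azimine, on the right on the ring nitrogen bonded to C3. N5 and C4 each lie two ring bonds from N6.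

Both reaction energies are defined alike: the difference between the separate, relaxed molecules of the two sides, with the left-hand side subtracted; at neither level is a structure relaxed again: reactants and products stand as optimised at B3LYP-D3(BJ)/def2-SVP; neither the kind of energy nor the medium changes: each number is an electronic reaction energy in the gas phase; lower means more negative or less positive, and a lower member is named only where the two differ by more than 1.0 kcal/mol.

At B3LYP/def2-SVP, -52.0 kcal/mol is computed as the reaction energy of the (methoxycarbonyl)methyl member, -61.9 kcal/mol as that of the trifluoroacetyl member; the two differ by 9.9 kcal/mol, with the trifluoroacetyl member the lower.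

The (methoxycarbonyl)methyl member's reaction energy at B3LYP-D3(BJ)/def2-SVP amounts to -59.4 kcal/mol, the trifluoroacetyl member's to -69.6 kcal/mol; the difference comes to 10.2 kcal/mol, and the lower value belongs to the trifluoroacetyl member.

The trifluoroacetyl member's reaction energy less the (methoxycarbonyl)methyl member's equals the energy of an exchange on paper, in which the trifluoroacetyl member's reaction runs forwards and the (methoxycarbonyl)methyl member's backwards.

The step from B3LYP/def2-SVP to B3LYP-D3(BJ)/def2-SVP changes the reaction energy of the (methoxycarbonyl)methyl member by -7.4 kcal/mol and that of the trifluoroacetyl member by -7.7 kcal/mol; the difference between the two changes by 0.3 kcal/mol, from -9.9 kcal/mol to -10.2 kcal/mol.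

For 570 pairs from 377 reactions of the class, this change of level shifts a reaction energy by 8.0 kcal/mol and the difference within a pair by 0.4 kcal/mol, median sizes; in eight pairs out of ten the difference changes by at most 0.9 kcal/mol; 460 pairs can be ranked at B3LYP/def2-SVP, and at B3LYP-D3(BJ)/def2-SVP the ranking is unchanged in 424, reversed in none and lost, as too close, in 36; that count includes this pair.

Given a further pair from this class, the difference at B3LYP/def2-SVP is kept as the estimate at B3LYP-D3(BJ)/def2-SVP, with 0.9 kcal/mol either way covering eight cases out of ten; of the 460 ranked pairs the ranking survives in 424; for a single reaction energy the median shift is 8.0 kcal/mol, two times the difference's 0.4 kcal/mol or more; the 0.9 kcal/mol reflects how the differences scatter, not how accurate either level is.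

This pair's own difference changes by 0.3 kcal/mol between the two settings, within the rule's 0.9 kcal/mol; and the trifluoroacetyl member keeps the lower reaction energy from B3LYP/def2-SVP to B3LYP-D3(BJ)/def2-SVP.

How often such an estimate holds was counted on some computed cases of the class; for further cases it may hold less often.

With the geometries unchanged, a better level, ωB97M-V/def2-TZVP, gives reaction energies of -57.4 kcal/mol for the (methoxycarbonyl)methyl member and -66.9 kcal/mol for the trifluoroacetyl member.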